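The forecaster could see two drawn structures, the reactant `[H]/[N:4]=[C:7](O)\[CH:1]=C(/N)O` and the product `[H]/[O+]=[C-:7]\[NH:4]/[CH:1]=C(\N)O`, along with the bonds that change. No length, no energy and no charge from any calculation lay before it.

What do the drawings say? In the reactant C7 carries a hydroxyl group, is doubly bonded to N4 and singly bonded to C1. In the product C1 sits on N4. The bond C1-N4 forms and the bond C7-C1 breaks. C7 keeps only its oxygen and N4 as neighbours, and it is drawn with a formal negative charge next to a positively charged oxygen. The three reacting atoms are mutual neighbours on the way, so they make a ring of three atoms at the transition state.

How did the forecaster get from there to numbers? The forecaster pictured a shift of C1 from C7 to N4 through a bridged arrangement, with C1 expected to be partly bonded to both. The forecaster thought of the product as a carbene, which it expected to be supported by the lone pairs of its oxygen and nitrogen neighbours. The forecaster reasoned that turning a conjugated starting molecule into such a species should cost a great deal of energy. It thought that the unsaturated carbon chain attached to C1 could ease the shift somewhat. The forecaster argued that breaking a carbon-carbon bond in a bridged geometry should be demanding all the same, and its guessed barrier came from that weighing.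

Where would the saddle point lie? The forecaster reasoned that a costly reaction should have a transition state close to the product. It expected the old bond from C7 to C1 to be stretched well past a normal single bond, and it expected the new bond to N4 to be already fairly well made.

Now to the geometry that the calculation delivers. The optimised saddle point has C1-N4 at 1.77 Å at the transition state, against C1-N4 at 1.44 Å at the product end of the path. On this distance, the blind forecast of 1.75 Å for C1-N4 at the transition state came out 0.02 Å too short, which counts as a hit.

The other side of the three-atom ring comes next. The reactant minimum has C7-C1 at 1.46 Å at the reactant end of the path, and the saddle point has C7-C1 at 1.59 Å at the transition state. The forecast of 1.95 Å for C7-C1 came out 0.36 Å too long.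

What moves at the saddle point? The structure has a single imaginary frequency of 660i cm-1, and C1-N4 makes up 93% of the stretching of the two forming and breaking bonds in the imaginary mode.

How far have the bonds come? For what follows, charges are IAO charges and bond orders are Wiberg bond orders in the IAO basis, at B3LYP-D3(BJ)/def2-SVP. By that count C1-N4 stands at 54% of its change in bond order at the transition state, while C7-C1 stands at 27% of its change in bond order. In bond orders, the computed structure shows C1-N4 with a bond order of 0.55 and C7-C1 with a bond order of 0.79. The third edge of the ring appears as C7-N4 with a bond order of 1.32. As a summary of the two bonds, on average the two forming and breaking bonds stand at 40% of their change in bond order. Regarding the place of the saddle point on the path, the blind forecast that the transition state would be late does not hold: the saddle point is central.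

The charge on C7 can be followed as well. The calculation assigns C7 with a charge of 0.36 e at the reactant end of the path and C7 with a charge of 0.04 e at the transition state.

How high is the climb? As a convention, the level is ωB97M-V/def2-TZVP//B3LYP-D3(BJ)/def2-SVP in the gas phase and the energies are given in electronic energy, unless something else is named; a barrier is counted from the minimum at the reactant end of the path. The product end is reached with a reaction energy in electronic energy between the minima at the two ends of the path at ωB97M-V/def2-TZVP//B3LYP-D3(BJ)/def2-SVP in the gas phase that comes to 39.1 kcal/mol. Over the saddle point the molecule faces an 89.0 kcal/mol barrier in electronic energy above the minimum at the reactant end of the path at ωB97M-V/def2-TZVP//B3LYP-D3(BJ)/def2-SVP in the gas phase. Set against that figure, the blind forecast of 65.0 kcal/mol for the barrier in electronic energy above the minimum at the reactant end of the path at ωB97M-V/def2-TZVP//B3LYP-D3(BJ)/def2-SVP in the gas phase came out 24.0 kcal/mol too low.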